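Which groups sit at the reacting atoms of `C[CH2:3][OH:7].C[C@H](c1ccccn1)[CH:9]=[O:5]>>C[CH:3]=[O:7].C[C@H](c1ccccn1)[CH2:9][OH:5]`? On the left, C3 carries a methyl group, the hydrogen H3 and the hydroxyl oxygen O7, which bears H7. C9 is an aldehyde carbon, double-bonded to O5. Next to C9 sits a stereogenic carbon with a methyl group and a pyridyl ring, and the ring is attached through the carbon beside its nitrogen.

Which bonds must change? H3 moves from C3 to C9 and H7 moves from O7 to O5, so H3-C9 and H7-O5 form and H3-C3 and O7-H7 break. C3-O7 rises to a double bond and C9-O5 drops to a single bond. The step drawn here, read from left to right, is an uncatalysed transfer of two hydrogens from an alcohol to a carbonyl group.

How would this step be expected to run? From the structures one would expect the two transfers to pass through one transition state in a single stage. The forecaster reasoned that the carbonyl at C9 was not strongly activated and that the alcohol was only a modest hydride donor. It concluded that the transition state should be central. The forecaster argued that a strong carbon-hydrogen bond had to break with no acid, base or metal to help, and it concluded that the barrier would be high. The forecaster judged the hydride shift to be the difficult part, and it expected H3-C9 to develop ahead of the breaking of O7-H7.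

What convention do the numbers of the path follow? The level is B3LYP-D3(BJ)/def2-SVP in the gas phase, the energies are given in electronic energy and a barrier is counted from the complex of the two partners, unless something else is named. The bond orders are of Wiberg's kind, in the IAO basis.

The atoms to look at on the climb are H3 and H7, each between its old and new partner: 23% into the stretch of the path in which the bonds change, the electronic energy at B3LYP-D3(BJ)/def2-SVP in the gas phase stands at 14.1 kcal/mol above the complex of the two partners; H3-C9 is 1.73 Å long (bond order 0.10), H7-O5 is 1.55 Å long (0.13), H3-C3 is 1.11 Å long (0.84), O7-H7 is 0.98 Å long (0.74).

Where does the transition state lie? The transition state is reached at 52% of the stretch of the path in which the bonds change. The blind forecast that the transition state would be central holds: early or late is judged here by the bond orders: on average the four forming and breaking bonds have come 50% of their way at the transition state (early under 40%, late over 60%), which makes it central; the place on the way, in per cent of the stretch, is a second measure. As for the shape of the path, the blind forecast that the path would run in one stage holds: the path runs in one stage.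

Do the bonds change together or one after the other? The forecast that H3-C9 would change before O7-H7 along the path stays open: the calculation does not settle it. At the transition state, H3-C9, H7-O5, H3-C3 and O7-H7 are about equally far along.

How high is the barrier? The calculation gives a 33.2 kcal/mol barrier in electronic energy above the complex of the two partners at ωB97M-V/def2-TZVP//B3LYP-D3(BJ)/def2-SVP in the gas phase and a 27.9 kcal/mol barrier in electronic energy above the complex of the two partners at B3LYP-D3(BJ)/def2-SVP in the gas phase. The blind forecast of 38.0 kcal/mol for the barrier in electronic energy above the complex of the two partners at B3LYP-D3(BJ)/def2-SVP in the gas phase was 10.1 kcal/mol too high.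

What remains on the other side of the transition state? The bonds to look at there are H3-C3 and O7-H7, with H3 and H7 now at their new partners: 74% into the stretch of the path in which the bonds change, the electronic energy at B3LYP-D3(BJ)/def2-SVP in the gas phase stands at 15.8 kcal/mol above the complex of the two partners; H3-C9 is 1.12 Å long (bond order 0.82), H7-O5 is 0.99 Å long (0.71), H3-C3 is 1.68 Å long (0.12), O7-H7 is 1.50 Å long (0.16).

From the point at 74% of that stretch the energy has 17.0 kcal/mol yet to fall to the minimum at the product end of the path. The step has a reaction energy that comes to -1.2 kcal/mol in electronic energy between the minima at the two ends of the path at B3LYP-D3(BJ)/def2-SVP in the gas phase.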